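`C/[N:7]=[N+:3](\C)[N-:4]C(=O)C(F)(F)F.C1CC1[C:2]#[CH:6]`

The bonds to be made are N7-C2 and N4-C6, and the bonds that lose order are N7-N3 and C2-C6, in the reaction drawn as `C/[N:7]=[N+:3](\C)[N-:4]C(=O)C(F)(F)F.C1CC1[C:2]#[CH:6]>>C[N:7]1[N:3](C)[N:4](C(=O)C(F)(F)F)[CH:6]=[C:2]1C1CC1`. As drawn, from left to right, this step is a 1,3-dipolar cycloaddition of an azimine to an alkyne.

The azimine `C/[N:7]=[N+:3](\C)[N-:4]C(=O)C(F)(F)F` is an open chain of three nitrogen atoms, N7, N3 and N4. As drawn, N7 and N3 are joined by a double bond, and N3 and N4 by a single bond. N3 carries the formal positive charge and N4 the formal negative charge. N7 bears a methyl group, and N3 bears a second methyl group. N4 bears an acyl group, so the atom next to N4 is a carbonyl carbon, and that carbon is joined to a trifluoromethyl group. The alkyne `[CH:6]#[C:2]C1CC1` has a terminal carbon, C6, which bears a hydrogen atom. Its other alkyne carbon, C2, bears a cyclopropyl group. That group is a three-membered carbon ring, joined to the alkyne through one of its ring carbons.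

The two ends of the nitrogen chain meet the two alkyne carbons. N7, the end with the methyl group, goes to C2, the carbon with the cyclopropyl group. N4, the end with the acyl group, goes to C6, the carbon with the hydrogen atom. N7-C2 forms as a new bond, and N4-C6 forms as a new bond. N7-N3 drops to a single bond. C2-C6 drops to a double bond. N3 stays in the middle of the chain and takes part in no new bond.

The product `C[N:7]1[C:2](C2CC2)=[CH:6][N:4](C(=O)C(F)(F)F)[N:3]1C` holds a five-membered ring of three nitrogen atoms in a row and two carbon atoms. Its atoms run N7, N3, N4, C6, C2 and back to N7. The drawn product carries no formal charges. Every group stays on the atom that bore it in the reactants: a methyl group on N7, a methyl group on N3, the acyl group on N4, the hydrogen atom on C6 and the cyclopropyl group on C2.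

A bond's progress is the share made of its change in Wiberg bond order from end to end of the path; the energies, electronic, in the gas phase, at B3LYP-D3(BJ)/def2-SVP, count from the complex of the two partners. The barrier comes to 18.3 kcal/mol, the reaction energy to -46.4 kcal/mol. The saddle point in numbers: N7-C2 2.15 Å (bond order 0.34) and N4-C6 2.16 Å (bond order 0.31). 30%: so far, on the mean, the two forming bonds have come at the saddle point; over 158 steps of the class, computed alike, the median is 30%, and the middle eight tenths run from 28% to 32%: this step lies inside that span. Up to a reaction energy of -51.5 kcal/mol, their median, these steps make up the more downhill half, with saddle points at a median of 29%; the other half at 30%: within a point of each other: in this class the two halves do not part; this step is of the less downhill half. Beside two other classes computed alike, from the most downhill on, each with its median reaction energy and the median of how far the bonds have come at its saddle points: this step's class, 158 steps: -51.5 kcal/mol, 30%; a six-electron ring closure of a dienylketene to a cyclohexa-2,4-dienone, 94 steps: -28.2 kcal/mol, 28%; a cheletropic loss of sulfur dioxide from a 3-sulfolene to a diene, 408 steps: +1.1 kcal/mol, 54%. In this step's class the bonds have come within 2 points of the class's median in eight of ten or more of the steps: so much to allow for on a next step of the class. At the more reliable ωB97M-V/def2-TZVP the median reaction energy for the cheletropic loss of sulfur dioxide from a 3-sulfolene to a diene would be about +14 kcal/mol in place of +1.1 kcal/mol.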